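How do I read this step, starting from its structures?

Start with the drawing and with the groups at each reacting atom: `C1CO[B:6]([CH2:7][CH:3]=[CH2:5])O1.CCC[CH:2]=[O:8]>>CCC[C@@H:2]([CH2:5][CH:3]=[CH2:7])[O:8][B:6]1OCCO1`. As drawn, from left to right, this step is an allylboration of an aldehyde. On the left stand two molecules. In the first, B6 belongs to a five-membered ring with two oxygens and two carbons, and its third bond goes to C7, a methylene carbon. C7 is joined to C3, which bears one hydrogen, and C3 is double-bonded to C5, a methylene end. The second molecule is butanal: C2 carries a propyl group and a hydrogen and is double-bonded to O8. On the right stands one molecule. C2 holds four different groups there, namely the propyl group, a hydrogen, O8 and C5, and it is drawn as a stereocentre. O8 links C2 to B6, whose other two bonds go to the ring oxygens. On this side C5 is a methylene carbon joined to C2, and C7 is the methylene end. Two bonds are new: C5-C2 and B6-O8. C7-B6 is gone. C3-C7 rises to a double bond, C5-C3 drops to a single bond, and O8-C2 drops to a single bond.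

One set of geometries, optimised at B3LYP-D3(BJ)/def2-SVP, serves both levels; a reaction energy is the difference between the separate, relaxed molecules of the two sides; electronic energies in the gas phase are used throughout. The reaction energy of this step is -43.5 kcal/mol at B3LYP-D3(BJ)/def2-SVP, -41.7 kcal/mol at ωB97M-V/def2-TZVP; the shift is +1.8 kcal/mol. Over 98 counted steps of this class, the median shift is +2.0 kcal/mol and eight of ten fall between +0.6 kcal/mol and +2.9 kcal/mol; among those counted, this step lies inside that span. For a further step in this class, its reaction energy at B3LYP-D3(BJ)/def2-SVP plus 2.0 kcal/mol stands for the one at ωB97M-V/def2-TZVP, allowing 1.4 kcal/mol, that span's farthest reach from its median; it is the shift's spread that the margin measures: how near either level comes to the true value is another matter. Worked on this step, -43.5 kcal/mol plus 2.0 kcal/mol makes -41.5 kcal/mol, against -41.7 kcal/mol at ωB97M-V/def2-TZVP; the difference, 0.2 kcal/mol, is inside the margin.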